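The step under discussion is `C[c:4]1nc[cH:5][n:7][n:9]1.Cl[C:6]#[CH:3]>>C[c:4]1nc[cH:5][cH:3][c:6]1Cl.[N:7]#[N:9]`. The first reactant is a six-membered ring with three nitrogen atoms. In that ring a methyl group sits on C4 and a hydrogen on C5; C4 has N9 as a neighbour, C5 has N7, and N9 and N7 are bonded to each other. In the second reactant, chlorine sits on C6 and hydrogen on C3. Partner A is `C[c:4]1nc[cH:5][n:7][n:9]1`, which bears C4, C5, N7 and N9, and partner B is `[CH:3]#[C:6]Cl`, which bears C3 and C6. The step drawn here, read from left to right, is a Diels-Alder reaction of a triazine or pyridazine with an alkyne in which dinitrogen leaves in the same kinetic step. From the saddle point the path followed at this level leads down to the aromatic ring and dinitrogen and passes the bicyclic adduct's geometry without stopping at a minimum.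

Comparing the two sides of the drawing, two bonds form, C4-C6 and C5-C3, and two break, C4-N9 and N7-C5, while N9 and N7 depart as dinitrogen. Several questions remain open. How far has each of these four bonds come at the saddle point? Do they change in a sequence? Does either partner give electrons to the other? How high is the climb, and where does the step end?

The calculation locates a saddle point with a single imaginary frequency of 505i cm-1. Its geometry has C4-C6 at 2.34 Å and C5-C3 at 2.10 Å and C4-N9 at 1.38 Å and N7-C5 at 1.38 Å at the transition state. For the two ring bonds, the starting structure has a C4-N9 distance of 1.34 Å at the reactant end of the path and an N7-C5 distance of 1.33 Å.

How far has each bond come on a common scale? Here the charges are IAO charges and the bond orders are of Wiberg's kind, in the IAO basis, at B3LYP-D3(BJ)/def2-SVP. Among the new bonds, C4-C6 has covered 20% of the way to its product bond order at the transition state, and C5-C3 has covered 26% of the way to its product bond order. Of the breaking bonds, C4-N9 has covered 14% of the way to its product bond order, and N7-C5 has covered 17% of the way to its product bond order. On average the four forming and breaking bonds stand at 19% of their change in bond order, and this is an early transition state. The structure has a synchronicity of 0.87 at the transition state, and the path runs in two stages through a single transition state, with no minimum between them.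

As for the sequence, along the path C5-C3 changes before C4-N9, and along the path N7-C5 lags behind C4-C6. Of the two breaking bonds, along the path N7-C5 and C4-N9 change together. In the motion across the saddle point, C5-C3 makes up 53% of the stretching of the four forming and breaking bonds in the imaginary mode, and C4-C6 makes up 44% of the stretching of the four forming and breaking bonds in the imaginary mode.

Turning to the electrons, among the frontier orbitals the gap from the HOMO of partner A to the LUMO of partner B at B3LYP-D3(BJ)/def2-SVP, 7.4 eV, is larger than the gap from the HOMO of partner B to the LUMO of partner A at B3LYP-D3(BJ)/def2-SVP, 5.4 eV. The calculation puts a net charge of 0.00 e on partner A at the transition state and a net charge of 0.00 e on partner B at the transition state.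

That leaves the energy of the step. The level is ωB97M-V/def2-TZVP//B3LYP-D3(BJ)/def2-SVP in the gas phase, the energies are given in electronic energy and a barrier is counted from the complex of the two partners, unless something else is named. The climb comes out as a 29.2 kcal/mol barrier above the complex of the two partners, in electronic energy at ωB97M-V/def2-TZVP//B3LYP-D3(BJ)/def2-SVP in the gas phase. For the end of the step, the calculation has a -105.7 kcal/mol reaction energy between the minima at the two ends of the path, in electronic energy at ωB97M-V/def2-TZVP//B3LYP-D3(BJ)/def2-SVP in the gas phase.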